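`C[C@@H:2]1[O:4][C:9](=O)[CH2:3][CH:6]=[C:8]1c1cc(F)cc(F)c1`

Which groups sit on the reacting atoms? C2 bears a methyl group and a hydrogen and is bonded to the ring oxygen O4. Its neighbour C8 bears a difluorophenyl ring, with the two fluorine atoms meta to the point of attachment. C9 is the carbonyl carbon of an ester group, C3 is a methylene group, and C6 bears one hydrogen and is joined to C8 by the double bond of the ring.

What is the reaction as drawn? It is `C[C@@H:2]1[O:4][C:9](=O)[CH2:3][CH:6]=[C:8]1c1cc(F)cc(F)c1>>C/[CH:2]=[C:8](\c1cc(F)cc(F)c1)[CH:6]=[CH2:3].O=[C:9]=[O:4]`.

What ring do these atoms make? The reactant is a lactone whose ring holds six atoms: C2, O4, C9, C3, C6 and C8, in that order. C2 is a stereocentre in this structure.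

What leaves and what stays? C9 departs with O4 and its carbonyl oxygen as carbon dioxide, `O=C=O`. The remaining four ring atoms stay joined in one chain, C2, C8, C6 and C3, and this chain is the diene `[CH2:3]=[CH:6]/[C:8](=[CH:2]/C)c1cc(F)cc(F)c1`. The methyl group stands on the end carbon C2, the difluorophenyl ring stands on the inner carbon C8, and C3 is a methylene end. C2 is no stereocentre in the diene, and as drawn the methyl group and the difluorophenyl ring are cis across C8-C2.

Which bonds change? Every bond of the ring changes in the same step. C3-C9 breaks and C2-O4 breaks. C3-C6 rises to a double bond, C8-C2 rises to a double bond, and O4-C9 rises to a double bond. C6-C8 drops to a single bond. No bond to hydrogen changes, and the methyl group and the difluorophenyl ring stay on their atoms.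

How high is the barrier to this step?

Each number in a solvent rests on single points at the gas-phase geometries, in electronic energy at B3LYP-D3(BJ)/def2-SVP, and is set against the gas phase; the barrier is counted from the minimum at the reactant end of the path; up to 0.5 kcal/mol counts as about the same. The calculation finds a barrier of 35.2 kcal/mol in the gas phase for this step.

In acetonitrile the conductor-like model lowers the barrier by 2.2 kcal/mol and SMD lowers it by 1.6 kcal/mol. In toluene the conductor-like model lowers the barrier by 1.1 kcal/mol and SMD lowers it by 0.6 kcal/mol. Of the two solvents in the conductor-like model, acetonitrile gives the lower barrier, by 1.1 kcal/mol.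

The charges are IAO charges. The labelled atoms are the six ring atoms C2, O4, C9, C3, C6 and C8 of the reactant, and at them C3-C9 and C2-O4 break, C3-C6, C8-C2 and O4-C9 each rises to a double bond, and C6-C8 drops to a single bond. The labelled atoms bear about as much charge, whatever its sign, at the transition state as at the reactant end of the path. Of every 100 steps computed alike whose labelled atoms bear about as much charge, signs aside, at the transition state, acetonitrile in the conductor-like model lowers the barrier in 46, leaves it about the same in 36 and raises it in 18: this step is one of the 46 with the lower barrier; in SMD acetonitrile lowers this step's barrier.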